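`[N-:7]=[N+:8]=[O:9].C/[CH:3]=[CH:6]\CC#N>>C[C@@H:3]1[N:7]=[N:8][O:9][C@@H:6]1CC#N`

`[N-:7]=[N+:8]=[O:9].CCC/[CH:6]=[CH:3]\C>>CCC[C@@H:6]1[O:9][N:8]=[N:7][C@@H:3]1C`

Each of the two reactions drawn here, read from left to right, is a 1,3-dipolar cycloaddition of nitrous oxide to an alkene.

Same in the cyanomethyl member and the propyl member: nitrous oxide is a three-atom chain, N7 at one end, N8 in the centre, O9 at the other end, with a negative formal charge on N7 and a positive one on N8. Its partner is an alkene with the double bond C3-C6, and C3 carries a methyl group. Two bonds form, O9-C6 and N7-C3, and nothing is drawn as breaking outright. O9-N8 drops to a single bond; C3-C6 drops to a single bond. The one change is the group on C6, an atom that takes a new bond: in the cyanomethyl member it is a methylene carrying a cyano group, in the propyl member a straight three-carbon chain. Each product is a five-membered ring of C3, N7, N8, O9 and C6, with N7 and N8 joined by a double bond, the methyl group on C3 and the varied group on C6.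

Either member's barrier starts from the separated molecules; each structure is the one optimised in the gas phase, with the solvent model added by a single-point calculation; the barriers are given in electronic energy, all of them at B3LYP-D3(BJ)/def2-SVP; which barrier is the lower is said only for gaps over 1.0 kcal/mol.

In the gas phase one finds a barrier of 23.3 kcal/mol for the cyanomethyl member and of 22.3 kcal/mol for the propyl member: the two lie 1.0 kcal/mol apart, too close to call.

The cyanomethyl member's barrier stands at 23.7 kcal/mol and the propyl member's at 22.3 kcal/mol in a conductor-like polarizable continuum model of toluene: the propyl member has the lower barrier, by 1.4 kcal/mol.

The change from the gas phase to the conductor-like model of toluene moves the cyanomethyl member's barrier by +0.4 kcal/mol and the propyl member's by 0.0 kcal/mol; with its sign, as the propyl member's barrier less the cyanomethyl member's, the gap reads -1.0 kcal/mol and then -1.4 kcal/mol: a move of 0.4 kcal/mol.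

Across 214 counted pairs of 201 reactions in this class, a gap moves by 0.2 kcal/mol in the median where a barrier moves by 0.2 kcal/mol (sizes alone), and by 0.5 kcal/mol or less in eight pairs of ten; among the 120 pairs with a called gap in the gas phase the order is the same in the conductor-like model of toluene for 114, the other way round for none and too close to call for 6; this pair is among those counted.

When a further pair of the class is taken up, the gap in the conductor-like model of toluene is usually found within 0.5 kcal/mol of the gap in the gas phase; a barrier by itself moves by 0.2 kcal/mol in the median, no further than a gap (0.2 kcal/mol); what is counted is what the change of medium does to a pair's gap, not the error of the continuum model.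

Worked on this pair: a move of 0.4 kcal/mol, within the allowance of 0.5 kcal/mol; in the gas phase the two are too close to call; in the conductor-like model of toluene the propyl member has the lower barrier.

How often such an estimate holds was counted on some computed cases of the class; for further cases it may hold less often.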